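The cyclopropyl member is drawn as `C=CC[N+:5](=[CH2:2])[O-:1].C1CC1[CH:3]=[CH2:4]>>C=CC[N:5]1[CH2:2][C@H:3](C2CC2)[CH2:4][O:1]1` and the acetoxy member as `C=CC[N+:5](=[CH2:2])[O-:1].CC(=O)O[CH:3]=[CH2:4]>>C=CC[N:5]1[CH2:2][C@@H:3](OC(C)=O)[CH2:4][O:1]1`. Taken from left to right as drawn, the one reaction is a 1,3-dipolar cycloaddition of a nitrone to an alkene and so is the other.

Both left-hand sides hold the same nitrone, `C=CC[N+:5](=[CH2:2])[O-:1]`, in which N5 carries a formal positive charge and O1 a formal negative one, with a double bond from N5 to the methylene carbon C2. Beside it stands the alkene partner: `C1CC1[CH:3]=[CH2:4]` in the cyclopropyl member, `CC(=O)O[CH:3]=[CH2:4]` in the acetoxy member, each with a double bond between C3 and the methylene carbon C4. Each right-hand side is a single neutral molecule, `C=CC[N:5]1[CH2:2][C@H:3](C2CC2)[CH2:4][O:1]1` in the cyclopropyl member and `C=CC[N:5]1[CH2:2][C@@H:3](OC(C)=O)[CH2:4][O:1]1` in the acetoxy member, built on a five-membered ring of O1, N5, C2, C3 and C4. For both reactions the new bonds are C2-C3 and O1-C4, and these two close the ring. No bond is lost outright: C2-N5 drops to a single bond, and C3-C4 drops to a single bond. The one group that is changed stands on C3, an atom whose bonds change: the cyclopropyl group, attached through a ring carbon, or the acetoxy group, attached through its ester oxygen. On the left-hand side it is on the alkene carbon C3; on the right-hand side it is on the ring atom C3, between C2 and C4.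

Reactants and products keep the structures optimised at B3LYP-D3(BJ)/def2-SVP, where their harmonic frequencies are computed as well; right-hand side less left-hand side, taken between the separate, relaxed molecules of the two sides: that is either member's reaction energy; reaction energies are ranked with their signs, the more negative being the lower, and not ranked at 1.0 kcal/mol or less apart; what is compared throughout is the reaction energy at B3LYP-D3(BJ)/def2-SVP in the gas phase; each free energy is that of ideal gases at 1 atm and 298.15 K; where two molecules become one, the free motion of two is traded for vibration in one, and the entropy so lost puts the reaction energy in free energy above the electronic one. In electronic energy the cyclopropyl member shows a reaction energy of -29.3 kcal/mol, the acetoxy member one of -32.1 kcal/mol; the two differ by 2.8 kcal/mol, with the acetoxy member the lower. The reaction energies in free energy are -11.7 kcal/mol (the cyclopropyl member) and -13.9 kcal/mol (the acetoxy member); the acetoxy member's reaction energy is the lower of the two, by 2.2 kcal/mol. The difference, the acetoxy member's reaction energy less the cyclopropyl member's, is itself a reaction energy: that of a formal exchange, the acetoxy member's reaction run forwards and the cyclopropyl member's run backwards. As the kind of energy changes, the cyclopropyl member's reaction energy shifts by +17.6 kcal/mol, the acetoxy member's by +18.2 kcal/mol; with its sign, the difference is -2.8 kcal/mol before and -2.2 kcal/mol after the change, 0.6 kcal/mol apart. Within the class (286 counted pairs from 353 reactions), 0.5 kcal/mol is the median size of a difference's change, 17.5 kcal/mol that of a reaction energy's shift; in eight pairs out of ten the change is 1.0 kcal/mol or less; for the 195 pairs that can be ranked in electronic energy, the ranking in free energy is the same in 174, reversed in none and too close to call in 21; this pair was itself counted. Looking ahead to the next pair of this class, estimate the difference in free energy by the one in electronic energy; eight times out of ten the two lie within 1.0 kcal/mol; the lower member stays the lower in 174 of 195 pairs that can be ranked; single reaction energies are shifted at least twice as much, 17.5 kcal/mol against 0.5 kcal/mol in the median; the counts compare one setting with the other and give no verdict on the harmonic treatment. The rule, applied to this pair, misses by 0.6 kcal/mol, within the 1.0 kcal/mol allowed; the acetoxy member stays the lower member, in electronic energy and in free energy.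

How often such an estimate holds was counted on some computed cases of the class; for further cases it may hold less often.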